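The question is this: for the step `C1CC1/[CH:1]=[S+:3]/[O-:2].C[C:5]#[C:8]Br>>C[C:5]1=[C:8](Br)[C@@H:1](C2CC2)[S:3][O:2]1`, which bonds change between which atoms, what does the calculation give for its barrier, and what is to be allowed for on a next step of its class?

As drawn, from left to right, this step is a 1,3-dipolar cycloaddition of a sulfine (a thiocarbonyl oxide) to an alkyne.

Two bonds have to be made, C1-C8 and O2-C5, and no bond breaks outright. Two others lose order in the drawing: C1-S3 drops to a single bond, and the triple bond C8-C5 ends as a double bond. O2-S3 is drawn as a single bond on each side of the arrow. The sulfine `[O-:2]/[S+:3]=[CH:1]/C1CC1` supplies C1, S3 and O2. C1 is its carbon end and carries one hydrogen and a cyclopropyl group, a three-membered ring whose own bonds are drawn unchanged in the product. S3 is the central atom of the three, with a formal positive charge, and O2 is the terminal atom, with a formal negative charge. The alkyne `C[C:5]#[C:8]Br` supplies C5 and C8: C5 carries a methyl group and C8 a bromine atom. C1 thus joins the bromine-bearing carbon, and O2 joins the methyl-bearing carbon.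

The product `C[C:5]1=[C:8](Br)[C@@H:1](C2CC2)[S:3][O:2]1` holds a new five-membered ring, running C1, C8, C5, O2, S3, and carries no formal charges. Its double bond has bromine on C8, and methyl and O2 on C5. C1 is now a stereocentre, drawn in one configuration, and bears hydrogen, the cyclopropyl group, C8 and S3. S3 bears C1 and O2 alone.

The geometries come from B3LYP-D3(BJ)/def2-SVP; the barriers, electronic energies in the gas phase, count from the separated molecules. This step's barrier reads 10.5 kcal/mol at B3LYP-D3(BJ)/def2-SVP and 17.9 kcal/mol at B3LYP-D3(BJ)/def2-TZVP, a move by +7.4 kcal/mol. Among the 571 steps of its class computed alike the median move is +8.2 kcal/mol; between +6.9 kcal/mol and +9.8 kcal/mol lie eight of ten: this step lies inside that span. What to allow for on a next step of this class computed alike: 1.6 kcal/mol around the barrier at B3LYP-D3(BJ)/def2-SVP with the class's median added, as in eight of ten or more of these steps. This step's own sum, 18.7 kcal/mol, misses its barrier at B3LYP-D3(BJ)/def2-TZVP by 0.8 kcal/mol: within the allowance; without the median added the miss is 7.4 kcal/mol; this step is itself among the 571 steps counted.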